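The question: how high is the barrier of the step `C/[N:6]=[C:8](C#N)/[CH:1]=[C:2](/C)[CH3:9]>>C[NH:6]/[C:8](C#N)=[CH:1]\[C:2](C)=[CH2:9]`, and which numbers can stand for that one saddle point?

The H9-N6 bond has to form and the H9-C9 bond has to break. As drawn, from left to right, this step is a [1,5] sigmatropic shift of hydrogen from a methyl group, cis to the imine carbon and facing the lone pair of nitrogen, to the nitrogen of a 1-azadiene, giving a dienamine.

Reading the reactant along its chain, C9 is a methyl carbon on C2, and C2 carries a second methyl group. C1 bears one hydrogen and links C2 to C8. C8 carries the cyano group and is double-bonded to N6, and N6 carries a methyl group. H9 leaves C9 and arrives on N6. In the same step, C8-N6 drops to a single bond, C1-C8 rises to a double bond, C2-C1 drops to a single bond and C9-C2 rises to a double bond. The product therefore has an N-H bond on N6 and a methylene end at C9.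

Three things stay open. How high does the saddle point stand above the reactant? From which minimum is that height counted? How far does the number move from one level to another?

For what comes now, unless the sentence names something else, read every energy as electronic energy at ωB97M-V/def2-TZVP on geometries from B3LYP-D3(BJ)/def2-SVP in the gas phase and every barrier as measured from the reactant at its lowest located minimum. For the saddle point of this step, the calculation gives a barrier of 29.4 kcal/mol at ωB97M-V/def2-TZVP//B3LYP-D3(BJ)/def2-SVP in the gas phase, in electronic energy, above the reactant at its lowest located minimum.

The starting point of the count comes next. The reactant can be taken at its lowest located minimum, or the count can begin at the minimum that stands at the reactant end of the path, and each of these is a starting point of its own. The other count yields a barrier of 29.4 kcal/mol at ωB97M-V/def2-TZVP//B3LYP-D3(BJ)/def2-SVP in the gas phase, in electronic energy, above the minimum at the reactant end of the path.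

Now the level of theory. The structures stay, and the method for the energy changes. One set of structures, the saddle point and the minima on both sides as optimised at B3LYP-D3(BJ)/def2-SVP, gives a barrier in electronic energy above the reactant at its lowest located minimum in the gas phase of 25.0 kcal/mol at B3LYP-D3(BJ)/def2-SVP, 26.6 kcal/mol at B3LYP-D3(BJ)/def2-TZVP, 30.7 kcal/mol at M06-2X/6-31G(d), 28.3 kcal/mol at ωB97X-D/6-311+G(d,p) and 29.4 kcal/mol at ωB97M-V/def2-TZVP.

Each entry can also be set against the level that produced the geometry. Taking the shifts one at a time, with B3LYP-D3(BJ)/def2-SVP as the reference, B3LYP-D3(BJ)/def2-TZVP//B3LYP-D3(BJ)/def2-SVP gives a barrier, counted from the reactant at its lowest located minimum, that is 1.6 kcal/mol higher, in electronic energy in the gas phase. Likewise, with B3LYP-D3(BJ)/def2-SVP as the reference, M06-2X/6-31G(d)//B3LYP-D3(BJ)/def2-SVP gives a barrier, counted from the reactant at its lowest located minimum, that is 5.7 kcal/mol higher, in electronic energy in the gas phase. In the same way, with B3LYP-D3(BJ)/def2-SVP as the reference, ωB97X-D/6-311+G(d,p)//B3LYP-D3(BJ)/def2-SVP gives a barrier, counted from the reactant at its lowest located minimum, that is 3.3 kcal/mol higher, in electronic energy in the gas phase.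

Where the step leads remains to be said. The step has a reaction energy of 1.8 kcal/mol at B3LYP-D3(BJ)/def2-SVP in the gas phase, in electronic energy, between the minima at the two ends of the path. The reaction shows a reaction energy of 2.8 kcal/mol at ωB97M-V/def2-TZVP//B3LYP-D3(BJ)/def2-SVP in the gas phase, in electronic energy, between the minima at the two ends of the path.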